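Start at the reactant end of the path, where every bond stands as you see it drawn. Here is the whole change: `CC(C)(C)[N+:7](=[CH2:1])[O-:9].N#C/[CH:3]=[CH:2]\C#N>>CC(C)(C)[N:7]1[CH2:1][C@H:3](C#N)[C@H:2](C#N)[O:9]1`. As drawn, from left to right, this step is a 1,3-dipolar cycloaddition of a nitrone to an alkene.

Read the left side with me. In `CC(C)(C)[N+:7](=[CH2:1])[O-:9]`, N7 carries a tert-butyl group, a double bond to the methylene carbon C1 and a single bond to O9. You will also see a formal plus charge on N7 and a formal minus charge on O9. The partner is `N#C/[CH:3]=[CH:2]\C#N`: C3 and C2 share the double bond, and each of them carries one cyano group.

Now read the right side, `CC(C)(C)[N:7]1[CH2:1][C@H:3](C#N)[C@H:2](C#N)[O:9]1`. Two bonds form. C1-C3 joins the methylene carbon to one alkene carbon, and O9-C2 joins the oxygen to the other alkene carbon. C1-N7 drops to a single bond. C3-C2 drops to a single bond as well. The formal charges on N7 and O9 are gone from the drawing. Walk round the product and you count a ring of five atoms: N7, C1, C3, C2 and O9. The tert-butyl group stays on N7, and the cyano groups stay on C3 and C2. This path runs through the exo transition state.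

Before we walk the path, a word on the numbers. Here the level is B3LYP-D3(BJ)/def2-SVP in the gas phase, energies are told in electronic energy and a barrier is measured from the complex of the two partners, save where something else is named. Bond orders are Wiberg bond orders in the IAO basis.

Keep your eye on two pairs of atoms, C1 with C3 and O9 with C2. 3% into the stretch of the path in which the bonds change, the electronic energy at B3LYP-D3(BJ)/def2-SVP in the gas phase stands at 2.6 kcal/mol above the complex of the two partners; C1-C3 is 2.75 Å long (bond order 0.07), O9-C2 is 2.45 Å long (0.09).

The pass comes next. Where does the transition state lie? The transition state lies at 53% of the stretch of the path in which the bonds change. How high does it stand? The calculation finds a barrier that comes to 12.7 kcal/mol in electronic energy above the complex of the two partners at B3LYP-D3(BJ)/def2-SVP in the gas phase. Beside it the calculation places a barrier that comes to 14.6 kcal/mol in electronic energy above the complex of the two partners at ωB97M-V/def2-TZVP//B3LYP-D3(BJ)/def2-SVP in the gas phase. How far have the forming bonds come at that point? The two forming bonds have made 44% of their change in bond order at the transition state, on average: by that measure (under 40% early, over 60% late) it is central; where it lies on the way, in per cent of the stretch, is another measure. Along the path the bonds change in one stage.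

Now return to your two pairs, C1 with C3 and O9 with C2. 74% into the stretch of the path in which the bonds change, the electronic energy at B3LYP-D3(BJ)/def2-SVP in the gas phase stands at 5.8 kcal/mol above the complex of the two partners; C1-C3 is 1.74 Å long (bond order 0.79), O9-C2 is 1.85 Å long (0.64).

At 74% of that stretch the path is not yet at its end: the energy there lies 20.2 kcal/mol above the minimum at the product end of the path. The calculation gives a reaction energy of -14.4 kcal/mol in electronic energy between the minima at the two ends of the path at B3LYP-D3(BJ)/def2-SVP in the gas phase.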